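For the step `CC[C:8](C)=[N+:5]=[N-:7].C[CH:3]=[CH2:2]>>CC[C@:8]1(C)[N:5]=[N:7][C@H:3](C)[CH2:2]1`, how far along its path does the saddle point lie, and where does that place it among the steps of its class?

C8-C2 forms and N7-C3 forms, and these are the two new bonds of the step. C8-N5 drops to a single bond and C2-C3 drops to a single bond, and no bond breaks outright. The step drawn here, read from left to right, is a 1,3-dipolar cycloaddition of a diazo compound to an alkene.

The diazo compound is `CC[C:8](C)=[N+:5]=[N-:7]`. Its carbon C8 carries a methyl group and an ethyl group and has no hydrogen, and a double bond joins it to N5. The central nitrogen N5 bears the formal positive charge. The terminal nitrogen N7 bears the formal negative charge, and neither nitrogen carries a substituent. The alkene is propene, `C[CH:3]=[CH2:2]`. Its C2 is a methylene end with two hydrogens, and its C3 carries one hydrogen and a methyl group.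

The two new bonds pair the fully substituted carbon C8 with the methylene carbon C2, and the terminal nitrogen N7 with the methyl-bearing carbon C3. At the saddle point the reacting atoms form a ring of five atoms.

The product is `CC[C@:8]1(C)[N:5]=[N:7][C@H:3](C)[CH2:2]1`. It is a ring of five atoms, and going round it one meets C8, N5, N7, C3 and C2 in that order. A double bond joins N5 and N7 on both sides of the arrow, and the formal charges of the diazo group are absent from the product. In the ring, C8 still carries its methyl and ethyl groups, and its ring neighbours are N5 and C2. C3 still carries its methyl group and one hydrogen, and its ring neighbours are N7 and C2. C2 is a ring methylene standing between these two substituted carbons, while the two nitrogens span the other side of the ring. Both C8 and C3 are drawn as stereocentres in the product.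

How far a bond has come means the share that it has made of its change in Wiberg bond order between the path's two ends; energies are electronic, at B3LYP-D3(BJ)/def2-SVP, in the gas phase, counted from the complex of the two partners. The barrier comes to 13.7 kcal/mol, the reaction energy to -32.7 kcal/mol. At the saddle point C8-C2 measures 2.25 Å (bond order 0.34) and N7-C3 measures 2.31 Å (bond order 0.28). There the two forming bonds have come 32% of their way on the mean; in its class, 657 steps computed alike, the median is 34% and eight of ten lie between 27% and 39%: this step lies inside that span. Up to a reaction energy of -23.3 kcal/mol, their median, these steps make up the more downhill half, with saddle points at a median of 32%; the other half at 37%: in this class the bonds have come less far at the saddle points of the more downhill steps; this step is of the more downhill half. Three classes, computed alike and ordered by their median reaction energies, each with that median and, behind it, the median of how far the bonds have come at its saddle points: an epoxidation of an alkene by a peracid (the Prilezhaev reaction), 120 steps: -52.6 kcal/mol, 28%; this step's class, 657 steps: -23.3 kcal/mol, 34%; a loss of dihydrogen from a cyclohexa-1,4-diene to an arene, 45 steps: -3.4 kcal/mol, 47%. Within 7 points of the median of this step's class: there lie eight of ten or more of its steps, and so much a next step of the class has to allow for; less far the more downhill that next step is. For steps of this kind the more reliable ωB97M-V/def2-TZVP puts the reaction energy about 8 kcal/mol lower than B3LYP-D3(BJ)/def2-SVP does, which would make it about -41 kcal/mol for this step. At ωB97M-V/def2-TZVP the median reaction energy for this step's class would be about -31 kcal/mol in place of -23.3 kcal/mol.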